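`c1ccc([N-:1][N+:5]#[CH:6])cc1.FC(F)(F)C[C:9]#[CH:8]>>FC(F)(F)C[c:9]1[cH:6][n:5][n:1](-c2ccccc2)[cH:8]1`

`c1ccc([N-:1][N+:5]#[CH:6])cc1.COC(=O)OC[C:9]#[CH:8]>>COC(=O)OC[c:9]1[cH:6][n:5][n:1](-c2ccccc2)[cH:8]1`

The pair shown is made of two reactions of a single class: from left to right as drawn, a 1,3-dipolar cycloaddition of a nitrile imine to an alkyne each time.

In the trifluoromethyl member and the methoxycarbonyloxy member alike, the left-hand side holds the same nitrile imine: a phenyl ring on N1, then N5, then C6, which bears one hydrogen. N1 carries a negative formal charge, N5 a positive one, and C6-N5 is drawn as a triple bond. The second molecule on the left is a terminal alkyne with its triple bond between C9 and C8; C8 bears a hydrogen, and C9 bears a methylene carbon. On the right-hand side of each reaction stands a single molecule with a five-membered ring holding two adjacent nitrogens, and it carries no formal charges. The ring runs N1, N5, C6, C9, C8 and back to N1. Two bonds form: C6-C9 and N1-C8. Nothing is drawn as broken, yet neither triple bond remains: C6-N5 and C9-C8 are both ring bonds on the right. The one change between the members is the group on the methylene carbon: a trifluoromethyl group in the trifluoromethyl member, a methoxycarbonyloxy group in the methoxycarbonyloxy member. On the left-hand side the methylene carbon lies between that group and C9 of the alkyne. On the right-hand side the same methylene carbon lies between that group and ring atom C9, which has C6 and C8 as ring neighbours.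

The four reaction energies are electronic energies, computed for the gas phase; for both members the reaction energy is taken between the separate, relaxed molecules of the two sides, right-hand side less left-hand side; the four numbers rest on the structures optimised at B3LYP-D3(BJ)/def2-SVP; lower means more negative or less positive, and a lower member is named only where the two differ by more than 1.0 kcal/mol. At B3LYP-D3(BJ)/def2-SVP, -109.7 kcal/mol is computed as the reaction energy of the trifluoromethyl member, -112.1 kcal/mol as that of the methoxycarbonyloxy member: a difference of 2.4 kcal/mol, and the methoxycarbonyloxy member lies lower. At ωB97M-V/def2-TZVP the reaction energy of the trifluoromethyl member is -111.4 kcal/mol and that of the methoxycarbonyloxy member -113.8 kcal/mol; the methoxycarbonyloxy member's reaction energy is the lower of the two, by 2.4 kcal/mol. The difference, the methoxycarbonyloxy member's reaction energy less the trifluoromethyl member's, is what a formal exchange would cost or give: the methoxycarbonyloxy member's reaction forwards together with the trifluoromethyl member's backwards. From B3LYP-D3(BJ)/def2-SVP to ωB97M-V/def2-TZVP, -1.7 kcal/mol is the shift of the trifluoromethyl member's reaction energy and -1.7 kcal/mol that of the methoxycarbonyloxy member's; the difference is -2.4 kcal/mol both times: unchanged to the tenth. In this class, where 114 pairs of 136 reactions are counted, the median sizes are 2.5 kcal/mol for the shift of a reaction energy and 0.4 kcal/mol for the change of a difference; in eight pairs out of ten the change stays at 1.1 kcal/mol or less; of 87 pairs with a lower member at B3LYP-D3(BJ)/def2-SVP, that member is still the lower at ωB97M-V/def2-TZVP in 83, the other one in none, and the call is too close in 4; this pair is part of that count. In the case of one more pair from this class, no correction is applied: the difference at B3LYP-D3(BJ)/def2-SVP is taken over at ωB97M-V/def2-TZVP, and eight times out of ten that misses by 1.1 kcal/mol or less; the ranking is kept in 83 of 87 ranked pairs; the 0.4 kcal/mol of a difference compares with 2.5 kcal/mol for a reaction energy on its own: at least double; what is measured is the change of level, not the error of either level. In this pair the difference is the same to the tenth at both settings, within the rule's 1.1 kcal/mol; and the methoxycarbonyloxy member keeps the lower reaction energy from B3LYP-D3(BJ)/def2-SVP to ωB97M-V/def2-TZVP.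

How often such an estimate holds was counted on some computed cases of the class; for further cases it may hold less often.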